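`CC(=O)O/[CH:2]=[CH:7]\[CH:8]=[CH2:5].C[C:6]#[C:9]C#N>>CC(=O)O[C@@H:2]1[CH:7]=[CH:8][CH2:5][C:6](C)=[C:9]1C#N`

`CO/[CH:2]=[CH:7]\[CH:8]=[CH2:5].C[C:6]#[C:9]C#N>>CO[C@H:2]1[CH:7]=[CH:8][CH2:5][C:6](C)=[C:9]1C#N`

Each of the two reactions drawn here, read from left to right, is a Diels-Alder reaction with an alkyne as the dienophile.

The one change between the two structures is the group on C2: an acetoxy group in the acetoxy member, a methoxy group in the methoxy member, each bound to C2 through its oxygen. Each diene is an open chain of four carbons, C2, C7, C8 and C5, with double bonds at C2-C7 and C5-C8; C5 is a methylene end and C2 is the opposite end. The dienophile in both reactions is one alkyne, with a triple bond at C6-C9, a methyl group on C6 and a cyano group on C9. Two bonds form in both reactions, C5-C6 and C2-C9, and no bond is drawn as breaking. The changed group thus stands on an atom that gains a bond. C8-C7 rises to a double bond, C5-C8 and C7-C2 each drop to a single bond, and C6-C9 drops from a triple to a double bond. Each product is a six-membered carbocycle of C2, C7, C8, C5, C6 and C9. In it C2 bears the acetoxy or methoxy group and one hydrogen, C5 is a ring methylene, and C6 and C9 keep their methyl and cyano groups.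

No structure is optimised anew for the other kind of energy: geometries and harmonic frequencies are those of B3LYP-D3(BJ)/def2-SVP; at 1.0 kcal/mol or less a gap counts as too close to call; all barriers here come from one level, B3LYP-D3(BJ)/def2-SVP, in the gas phase; the zero of both barriers is the separated molecules; a zero-point-corrected energy holds the electronic energy and the zero-point energy of the harmonic vibrations. In electronic energy the barrier is 21.2 kcal/mol for the acetoxy member and 16.6 kcal/mol for the methoxy member: the methoxy member has the lower barrier, by 4.6 kcal/mol. For the acetoxy member the barrier in the zero-point-corrected energy is 22.5 kcal/mol, for the methoxy member it is 18.3 kcal/mol: the methoxy member has the lower barrier, by 4.2 kcal/mol. With the change of the kind of energy the acetoxy member's barrier moves by +1.3 kcal/mol and the methoxy member's by +1.7 kcal/mol; the gap between the two, counted as the methoxy member's barrier less the acetoxy member's, changes from -4.6 kcal/mol to -4.2 kcal/mol, by 0.4 kcal/mol. Across 97 counted pairs of 133 reactions in this class, the sizes of the moves have these medians: 1.1 kcal/mol for a barrier, 0.1 kcal/mol for a gap; for eight of ten gaps the move is 0.3 kcal/mol or less; 62 of the pairs have a gap that is called in electronic energy: in the zero-point-corrected energy the order is kept in 61 of these, turned round in none and too close to call in 1; this pair is one of those counted. Turning to a further pair of the class, the gap in the zero-point-corrected energy is usually found within 0.3 kcal/mol of the gap in electronic energy; the barriers themselves move at least twice as far: 1.1 kcal/mol in the median against 0.1 kcal/mol; none of these numbers says how accurate the harmonic treatment is. Worked on this pair: a move of 0.4 kcal/mol, beyond the allowance of 0.3 kcal/mol; and the order stands: the lower barrier is the methoxy member's in electronic energy and in the zero-point-corrected energy.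

How often such an estimate holds was counted on some computed cases of the class; for further cases it may hold less often.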